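What do these two molecules turn into, and which labelled atoms carry the change?

Start with the groups at the reacting atoms, which can be read straight off the drawn reaction: `COC(=O)C[N+:4](=[CH2:1])[O-:2].FC(F)(F)C[C:8]#[CH:9]>>COC(=O)C[N:4]1[CH2:1][CH:9]=[C:8](CC(F)(F)F)[O:2]1`. The step drawn here, read from left to right, is a 1,3-dipolar cycloaddition of a nitrone to an alkyne.

On the left, `[CH2:1]=[N+:4]([O-:2])CC(=O)OC` is the nitrone. Its C1 is a methylene end, with two hydrogens and a double bond to N4. N4 bears the positive formal charge, and O2, joined to N4 by a single bond, bears the negative one. The third group on N4 is a methylene carbon that leads on to a methyl ester group. Beside it stands the alkyne `[CH:9]#[C:8]CC(F)(F)F`, with C9 and C8 joined by the triple bond. C9 carries one hydrogen, and C8 carries a methylene carbon bearing a trifluoromethyl group.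

On the right stands one neutral molecule, `COC(=O)C[N:4]1[CH2:1][CH:9]=[C:8](CC(F)(F)F)[O:2]1`, with no formal charges in its drawing. Two bonds are new. C1-C9 forms between the methylene end and the alkyne carbon with the hydrogen, and O2-C8 forms between the oxygen and the alkyne carbon with the side chain. No drawn bond is gone outright: C1-N4 drops to a single bond, and C9-C8 is a double bond in the product. The atoms O2, N4, C1, C9 and C8 make up a five-membered ring.

Each reaction energy is taken between the separate, relaxed molecules of the two sides; both levels are run on one set of geometries, from B3LYP-D3(BJ)/def2-SVP; the energies are electronic, in the gas phase. From B3LYP/def2-SVP to B3LYP-D3(BJ)/def2-SVP this step's reaction energy goes from -48.7 kcal/mol to -57.2 kcal/mol, a shift of -8.5 kcal/mol. Over 416 counted steps of this class, the same change of level shifts the reaction energy by -6.9 kcal/mol in the median, by -8.7 kcal/mol to -5.4 kcal/mol in eight of ten; among those counted, this step lies inside that span. Given a further step of the class, take 6.9 kcal/mol off the value at B3LYP/def2-SVP, and the result estimates that step's reaction energy at B3LYP-D3(BJ)/def2-SVP, with a margin of 1.8 kcal/mol, that span's farthest reach from its median; what the margin covers is the shift's spread among the counted steps, not the error of either level. Applied to this step, the rule turns -48.7 kcal/mol into -55.6 kcal/mol (less 6.9 kcal/mol), against -57.2 kcal/mol at B3LYP-D3(BJ)/def2-SVP, 1.6 kcal/mol away, inside the margin.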